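`CC(=O)c1ccc([C@@H:5]([C:4]#[CH:2])[O:8][CH:6]=[CH2:3])cc1`

The carbon C5 carries four groups: a hydrogen, a benzene ring with an acetyl group para to C5, an ethynyl unit running through C4 to the terminal carbon C2, and the ether oxygen O8. On its other side, O8 bears a vinyl group, in which C6 is double-bonded to the methylene end C3. The atoms C2, C4, C5, O8, C6 and C3 make up a chain of six, and its two ends are C2 and C3.

Drawn in full, the step is `CC(=O)c1ccc([C@@H:5]([C:4]#[CH:2])[O:8][CH:6]=[CH2:3])cc1>>CC(=O)c1ccc([CH:5]=[C:4]=[CH:2][CH2:3][CH:6]=[O:8])cc1`. The new bond C3-C2 forms, and O8-C5 breaks. C6-O8 rises to a double bond, C5-C4 rises to a double bond, C4-C2 drops from a triple to a double bond, and C3-C6 drops to a single bond.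

As drawn, from left to right, this step is a propargyl Claisen-type [3,3]-sigmatropic rearrangement to an allene.

In the computed transition state, the group on the carbon losing its bond to oxygen is pseudo-axial: seen along the breaking bond, it lies nearer than that carbon's hydrogen to the carbon beyond the oxygen; the pseudo-equatorial arrangement was not computed, so this barrier is that of the pseudo-axial arrangement alone and is not shown to be the reaction's lowest.

The forecaster pictured a single cyclic shift with nothing leaving and nothing added. It reasoned that the barrier should sit in the range of thermal sigmatropic shifts. The forecaster expected the aryl ring on C5 to ease the step by spreading the partial positive character that develops there. The forecaster argued that the para acetyl group should pull some of that help back. For the energy of reaction, the forecaster judged that turning the alkyne into an allene should cost energy. The forecaster reasoned that changing the enol ether double bond into a carbonyl double bond should outweigh that cost. Conjugation of the new allene with the ring was expected to add further stabilization. The forecaster concluded that the step should run clearly downhill.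

From here on, energies are given in electronic energy at ωB97M-V/def2-TZVP//B3LYP-D3(BJ)/def2-SVP in the gas phase and a barrier is counted from the reactant at its lowest located minimum, unless something else is named. For this saddle point, the calculation finds a 30.3 kcal/mol barrier in electronic energy above the reactant at its lowest located minimum at ωB97M-V/def2-TZVP//B3LYP-D3(BJ)/def2-SVP in the gas phase. The blind forecast of 28.0 kcal/mol for the barrier in electronic energy above the reactant at its lowest located minimum at ωB97M-V/def2-TZVP//B3LYP-D3(BJ)/def2-SVP in the gas phase lies 2.3 kcal/mol under the calculated value.

The same saddle point can be quoted in other kinds of energy. Next in line comes a 28.5 kcal/mol barrier in electronic energy with zero-point energy above the reactant at its lowest located minimum at ωB97M-V/def2-TZVP//B3LYP-D3(BJ)/def2-SVP in the gas phase. The step then shows a 28.3 kcal/mol barrier in enthalpy above the reactant at its lowest located minimum at ωB97M-V/def2-TZVP//B3LYP-D3(BJ)/def2-SVP in the gas phase. Beyond that stands a 28.9 kcal/mol barrier in free energy (harmonic, 1 atm) above the reactant at its lowest located minimum at ωB97M-V/def2-TZVP//B3LYP-D3(BJ)/def2-SVP in the gas phase. The treatment of the low modes brings a 28.8 kcal/mol barrier in free energy (low modes after Grimme, 1 atm) above the reactant at its lowest located minimum at ωB97M-V/def2-TZVP//B3LYP-D3(BJ)/def2-SVP in the gas phase. Read as a shift, going from electronic energy to free energy (low modes after Grimme, 1 atm) at B3LYP-D3(BJ)/def2-SVP in the gas phase lowers the barrier, counted from the reactant at its lowest located minimum, by 1.5 kcal/mol.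

The standard state of a free energy fixes the reference amount of each species, a pressure for a gas and a concentration for a dissolved species. The concentration standard state brings a 28.9 kcal/mol barrier in free energy (harmonic, 1 M) above the reactant at its lowest located minimum at ωB97M-V/def2-TZVP//B3LYP-D3(BJ)/def2-SVP in the gas phase. With the low modes treated as before, it brings a 28.8 kcal/mol barrier in free energy (low modes after Grimme, 1 M) above the reactant at its lowest located minimum at ωB97M-V/def2-TZVP//B3LYP-D3(BJ)/def2-SVP in the gas phase.

The step ends in `CC(=O)c1ccc(C=C=CCC=O)cc1`. The path closes with a -25.7 kcal/mol reaction energy in electronic energy between the minima at the two ends of the path at ωB97M-V/def2-TZVP//B3LYP-D3(BJ)/def2-SVP in the gas phase. The geometry calculation yields a -29.5 kcal/mol reaction energy in electronic energy between the minima at the two ends of the path at B3LYP-D3(BJ)/def2-SVP in the gas phase. The separate species yield a -26.1 kcal/mol reaction energy in electronic energy between the reactant and the product, each at its lowest located minimum at ωB97M-V/def2-TZVP//B3LYP-D3(BJ)/def2-SVP in the gas phase. The blind forecast of -14.0 kcal/mol for the reaction energy in electronic energy between the reactant and the product, each at its lowest located minimum at ωB97M-V/def2-TZVP//B3LYP-D3(BJ)/def2-SVP in the gas phase lies 12.1 kcal/mol over the calculated value.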